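`[nH]1cc(C)c2c1c(ccc2)N/[C:3](N[C@H]1CCCCN(CC(N2CCCC2)=O)C1=O)=[C:5](/C#N)[C:7]([N:6]([CH3:2])[CH3:4])=[O:1]`

Start with the neighbours of the bond that turns. N6 carries the methyl groups C2 and C4, while C7 carries O1 and is bonded to C5, which also holds a nitrile and stands double-bonded to C3. That carbon bears two nitrogens, one leading to a methylindole, the other to a seven-membered lactam ring.

`[nH]1cc(C)c2c1c(ccc2)N/[C:3](N[C@H]1CCCCN(CC(N2CCCC2)=O)C1=O)=[C:5](/C#N)[C:7]([N:6]([CH3:2])[CH3:4])=[O:1]`

What moves here? What happens here is a rotation around the bond from carbon to nitrogen in a tertiary amide. That bond is C7-N6, and C2 and C4 ride around it on N6. Both energies and geometries were produced by a neural network potential named OrbMol v2.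

Given only the drawing and the motion, the forecaster reasoned that a half turn merely swaps C2 and C4, which left the two forms level in energy. The cost of the turn, the forecaster thought, lay in losing the donation of the N6 lone pair into the carbonyl, with a plain dimethyl amide as the yardstick. Here, though, C7 sat on C5, the centre of a polarised alkene whose nitrogens on C3 already fed electrons towards the nitrile and the carbonyl, and that left the amide bond weaker from the outset. Crowding between the methyl group near C5 and its neighbours seemed to trim the barrier further. A hydrogen bond from a neighbouring nitrogen-hydrogen to O1, the forecaster reasoned, would push back a little. At the transition state the forecaster pictured the lone pair out of overlap, N6 pyramidalised and C7-N6 stretched towards a single bond.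

And the calculation? The measure is gas-phase electronic energy, from the starting form. It locates a saddle point 4.5 kcal/mol above the start. The barrier belongs to a single initial conformer. For the barrier the guess stood at 13.0 kcal/mol, 8.5 kcal/mol too high. Counted from the start, the final form is 2.4 kcal/mol lower. The guess for end minus start, 0.1 kcal/mol, was 2.5 kcal/mol too high. The same saddle point costs 6.9 kcal/mol for the reverse step.

How does the turn run? The side of O1 is held by C4 in the form it leaves and by C2 in the form it reaches. At the saddle point the torsion O1-C7-N6-C4 comes to 56°; it is about 0° in the form it leaves and about 140° in the form it reaches. The torsion O1-C7-N6-C2 passes from about -140° in the form it leaves to -65° at the saddle point and to about -5° in the form it reaches. At the saddle point both groups on N6 lean toward O1, one on each face of the carbonyl plane.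

What does the axis do? C7-N6 is 1.39 Å in the form it leaves, 1.46 Å at the transition state and 1.39 Å in the form it reaches. For the axis at the saddle point the forecast stood at 1.45 Å, 0.01 Å too short. The angle sum at N6 is 349° in the form it leaves, about 330° in the transition structure and 351° in the form it reaches. C7-O1 stays at 1.22 Å throughout. Only one of the two paths over the top was computed.

What about the neighbouring bond? A turn about C5-C7 comes with the motion. The twist about C5-C7 (zero when flat) moves from about 50° through about 5° in the transition structure to about 40°. The potential imitates ωB97M-V in def2-TZVPD.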